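What happens to the barrier of this cycloaddition when the 3-furyl group on the ketone is swapped for a 3,5-difluorophenyl group?

Let us start with what the drawing tells us. The 3-furyl reaction is `Cl[C:1]([CH:3]=[C:9]=[O:10])=[O:7].C[C:8](c1ccoc1)=[O:6]>>C[C@:8]1(c2ccoc2)[O:7][C:1](Cl)=[CH:3][C:9](=[O:10])[O:6]1`. The other member uses the ketone `C[C:8](=[O:6])c1cc(F)cc(F)c1` with the same partner `[O:10]=[C:9]=[CH:3][C:1](=[O:7])Cl`. In both, the varied group sits directly on C8, beside a methyl group, and C8 is an atom that gains a bond: O7-C8 forms. O6, the oxygen on C8, is next door to the change, and C9-O6 forms as well. The product `C[C@@]1(c2ccoc2)OC(=O)C=C(Cl)O1` holds a six-membered ring.

The forecaster reasoned from the structures alone that the group on C8 would set the barrier through the electron density at the carbonyl. The forecaster thought that the 3-furyl ring would feed density toward the carbonyl, so O6 should attack C9 more readily. It reasoned that the two fluorines of the 3,5-difluorophenyl group would withdraw density and would work the opposite way. The forecaster expected the 3-furyl member to have the lower barrier, and it guessed a size for the gap.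

Before any number, a word on the energies: energies are given in electronic energy at ωB97M-V/def2-TZVP//B3LYP-D3(BJ)/def2-SVP in the gas phase, unless something else is named, and a barrier is counted from the separated molecules. The blind forecast that the 3-furyl member would have the lower barrier holds: the barrier in electronic energy above the separated molecules at ωB97M-V/def2-TZVP//B3LYP-D3(BJ)/def2-SVP in the gas phase for the 3,5-difluorophenyl member, 5.0 kcal/mol, is higher than that for the 3-furyl member, 2.9 kcal/mol. As for the size of the gap, the blind forecast of 3.0 kcal/mol for the gap by which the 3-furyl member would lie below the other, both barriers taken in electronic energy above the separated molecules at ωB97M-V/def2-TZVP//B3LYP-D3(BJ)/def2-SVP in the gas phase, came out 0.9 kcal/mol too large, which counts as a hit. The barrier in electronic energy above the separated molecules at ωB97M-V/def2-TZVP//B3LYP-D3(BJ)/def2-SVP in the gas phase of the 3-furyl member lies 2.1 kcal/mol below that of the 3,5-difluorophenyl member.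

Now let us open each transition state and take the bonds one at a time. One convention comes in here: the bond orders are of Wiberg's kind, in the IAO basis and the charges are IAO charges, at B3LYP-D3(BJ)/def2-SVP. The varied group stands on C8. The next bond to ask about is O7-C8. For this bond, O7-C8 stands at 10% of its change in bond order at the transition state of the 3-furyl member, and O7-C8 stands at 15% of its change in bond order at the transition state of the 3,5-difluorophenyl member.

Then comes C9-O6, and the charges on the reacting atoms. The two members are about the same in the share of its change in bond order that C9-O6 has made, the charge on O7, the charge on C9 and the charge on C8, all at the transition state. At O6 the calculation has -0.32 e on O6 at the transition state of the 3-furyl member, beside -0.34 e on O6 at the transition state of the 3,5-difluorophenyl member.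

And within each member, how do the two new bonds stand to each other? C9-O6 is further along than O7-C8 at the transition state of the 3-furyl member, and at the transition state of the 3,5-difluorophenyl member, O7-C8 is less advanced than C9-O6. Placed along the path, the transition state is early in both members.

Where does the step end? The calculation arrives at a reaction energy of -17.8 kcal/mol in electronic energy between the separate, relaxed molecules of the two sides at ωB97M-V/def2-TZVP//B3LYP-D3(BJ)/def2-SVP in the gas phase for the 3-furyl member. The other member comes to a reaction energy of -18.8 kcal/mol in electronic energy between the separate, relaxed molecules of the two sides at ωB97M-V/def2-TZVP//B3LYP-D3(BJ)/def2-SVP in the gas phase for the 3,5-difluorophenyl member.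

Last, look at the same pair with the method that supplied the geometries. The barrier in electronic energy above the separated molecules at B3LYP-D3(BJ)/def2-SVP in the gas phase for the 3,5-difluorophenyl member, 0.4 kcal/mol, is higher than that for the 3-furyl member, -1.9 kcal/mol.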